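What happens when methanol hands two of its hydrogens straight to this aldehyde, and how high is the climb?

Let us take it slowly and start with what the drawing shows: `[CH3:1][OH:5].CC(=O)N(C)C(C)(C)[CH:3]=[O:6]>>[CH2:1]=[O:5].CC(=O)N(C)C(C)(C)[CH2:3][OH:6]`. In methanol, C1 carries H1 and the hydroxyl oxygen O5, and O5 carries H5. In the other partner, C3 is an aldehyde carbon with its double bond to O6. Next to C3 stands a carbon bearing two methyl groups and a nitrogen, and that nitrogen carries a methyl group and an acetyl group.

The step drawn here, read from left to right, is an uncatalysed transfer of two hydrogens from an alcohol to a carbonyl group. Two bonds form, H1-C3 and H5-O6, and two break, H1-C1 and O5-H5. C1-O5 rises to a double bond, and C3-O6 drops to a single bond.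

The forecaster reasoned that both hydrogens must move within a single cyclic arrangement, with no catalyst, metal or base on hand. It expected a costly climb because the hydrogen on C1 would leave a carbon not yet a carbonyl and arrive at a weakly electrophilic carbon. The forecaster reasoned that H5-O6 should change before H1-C1 because a proton between two oxygens would move with ease; the shift from C1 to C3 would need the greater reorganization and would set the barrier. The transition state should be central, and the path should run in two stages.

Before any energy comes up, one convention: unless something else is named, an energy here is an electronic energy at B3LYP-D3(BJ)/def2-SVP in the gas phase, and a barrier is counted from the complex of the two partners. For the bonds, bond orders are Wiberg bond orders in the IAO basis.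

Begin with H1 and H5, the two hydrogens on the move: at 1% of the stretch of the path in which the bonds change the electronic energy at B3LYP-D3(BJ)/def2-SVP in the gas phase is 18.2 kcal/mol above the complex of the two partners, with H1-C3 at 1.86 Å (bond order 0.06), H5-O6 at 1.65 Å (0.10), H1-C1 at 1.10 Å (0.87), O5-H5 at 0.98 Å (0.77).

Where does the transition state lie? The transition state comes at 44% of the stretch of the path in which the bonds change. The blind forecast that the transition state would be central holds: judged by how far the bond changes have come at the transition state, 49% on average (under 40% early, over 60% late), the transition state is central; the per cent of the stretch says where it lies on the way, which is another measure.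

The climb to that saddle point amounts to a 39.9 kcal/mol barrier in electronic energy above the complex of the two partners at ωB97M-V/def2-TZVP//B3LYP-D3(BJ)/def2-SVP in the gas phase. Along the path itself, the calculation finds a 35.6 kcal/mol barrier in electronic energy above the complex of the two partners at B3LYP-D3(BJ)/def2-SVP in the gas phase. The blind forecast of 33.0 kcal/mol for the barrier in electronic energy above the complex of the two partners at B3LYP-D3(BJ)/def2-SVP in the gas phase was 2.6 kcal/mol too low.

Do the bonds change together or one after the other? Along the path H1-C1 and O5-H5 change together. On the sequence, the blind forecast that H5-O6 would change before H1-C1 along the path stays open: the calculation does not settle it. The forecast that the path would run in two stages does not hold: the path runs in one stage.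

Now take H1 between C1 and C3 and H5 between O5 and O6 again: at 50% of the stretch of the path in which the bonds change the electronic energy at B3LYP-D3(BJ)/def2-SVP in the gas phase is 33.5 kcal/mol above the complex of the two partners, with H1-C3 at 1.24 Å (bond order 0.60), H5-O6 at 1.10 Å (0.55), H1-C1 at 1.42 Å (0.33), O5-H5 at 1.28 Å (0.32). At 50% of that stretch the path is not yet at its end: the energy there lies 24.2 kcal/mol above the minimum at the product end of the path. The step has a reaction energy of 9.3 kcal/mol in electronic energy between the minima at the two ends of the path at B3LYP-D3(BJ)/def2-SVP in the gas phase.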